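`CC[N:2]=[N+:9]=[N-:7].c1coc([C:8]#[CH:1])c1`

When the ethyl group on N2 in `CC[N:2]=[N+:9]=[N-:7].c1coc([C:8]#[CH:1])c1>>CC[n:2]1[n:9][n:7][cH:1][c:8]1-c1ccco1` gives way to five other groups, how high is each barrier, and which other quantity changes from member to member along with it?

The answer starts with what all six members share. Each pairs one azide with the same alkyne, `[CH:1]#[C:8]c1ccco1`, whose triple bond joins C8, the carbon that bears the furan ring, to C1, the terminal carbon that bears hydrogen. In the labelled azide `CC[N:2]=[N+:9]=[N-:7]` the chain of three nitrogens runs from N2, which carries the group, through the central N9 to the terminal N7. Two bonds form in every member: N2-C8 and N7-C1. Each product has a five-membered ring of N2, N9, N7, C1 and C8, with the furan ring on C8 and the varied group on the neighbouring N2. At the transition state of the ethyl, allyl, isopropyl and methoxymethyl members, the reacting atoms form a ring of five atoms.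

What differs sits in one place. N2 is one of the two nitrogens that take up a new bond, and the varied group stands directly on it. The members fall into two sets by the atom that the group binds to N2. In four of them that atom is a saturated carbon: ethyl in `CC[N:2]=[N+:9]=[N-:7]`, allyl in `C=CC[N:2]=[N+:9]=[N-:7]`, isopropyl in `CC(C)[N:2]=[N+:9]=[N-:7]` and methoxymethyl in `COC[N:2]=[N+:9]=[N-:7]`. Within this set, isopropyl has a carbon that bears two methyl groups, and the other three have a methylene carbon, which carries a methyl group in ethyl, a carbon-carbon double bond in allyl and an oxygen in methoxymethyl. In the other two the atom on N2 belongs to an unsaturated unit: a carbon-carbon double bond in the vinyl azide `C=C[N:2]=[N+:9]=[N-:7]` and a benzene ring in `N#Cc1ccc([N:2]=[N+:9]=[N-:7])cc1`, whose cyano group stands on the ring carbon opposite the one bound to N2.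

Does a double bond or a ring on N2 give a barrier apart from that of a saturated carbon, and does any of the saturated groups stand apart from the others? Unless the sentence names something else, read every energy as electronic energy at ωB97M-V/def2-TZVP on geometries from B3LYP-D3(BJ)/def2-SVP in the gas phase and every barrier as measured from the separated molecules.

Start with a saturated methylene carbon set against the vinyl group: the barrier in electronic energy above the separated molecules at ωB97M-V/def2-TZVP//B3LYP-D3(BJ)/def2-SVP in the gas phase for the methoxymethyl member, 17.6 kcal/mol, is lower than that for the vinyl member, 19.6 kcal/mol. The ethyl group and the ring of the 4-cyanophenyl member make the next pair, and here the barrier in electronic energy above the separated molecules at ωB97M-V/def2-TZVP//B3LYP-D3(BJ)/def2-SVP in the gas phase for the ethyl member, 18.0 kcal/mol, and that for the 4-cyanophenyl member, 18.3 kcal/mol, are about the same. The two remaining members, both with a saturated carbon on N2, complete the list: the barrier in electronic energy above the separated molecules at ωB97M-V/def2-TZVP//B3LYP-D3(BJ)/def2-SVP in the gas phase for the allyl member, 18.9 kcal/mol, and that for the isopropyl member, 18.3 kcal/mol, are about the same. Over all six members the barriers cover a range of 2.0 kcal/mol between the lowest and the highest value of the barrier in electronic energy above the separated molecules at ωB97M-V/def2-TZVP//B3LYP-D3(BJ)/def2-SVP in the gas phase in the series.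

Which other quantity changes from member to member? The reaction energy is the next one to ask about. Closing the ring from the ethyl azide comes with a reaction energy for the ethyl member of -76.0 kcal/mol in electronic energy between the separate, relaxed molecules of the two sides at ωB97M-V/def2-TZVP//B3LYP-D3(BJ)/def2-SVP in the gas phase. The saturated set continues with a reaction energy for the methoxymethyl member of -76.2 kcal/mol in electronic energy between the separate, relaxed molecules of the two sides at ωB97M-V/def2-TZVP//B3LYP-D3(BJ)/def2-SVP in the gas phase. The isopropyl azide has a reaction energy for the isopropyl member of -75.0 kcal/mol in electronic energy between the separate, relaxed molecules of the two sides at ωB97M-V/def2-TZVP//B3LYP-D3(BJ)/def2-SVP in the gas phase. The allyl azide has a reaction energy for the allyl member of -75.6 kcal/mol in electronic energy between the separate, relaxed molecules of the two sides at ωB97M-V/def2-TZVP//B3LYP-D3(BJ)/def2-SVP in the gas phase. Turning to the unsaturated set, the vinyl azide comes with a reaction energy for the vinyl member of -71.1 kcal/mol in electronic energy between the separate, relaxed molecules of the two sides at ωB97M-V/def2-TZVP//B3LYP-D3(BJ)/def2-SVP in the gas phase. The azide with the benzene ring on N2 has a reaction energy for the 4-cyanophenyl member of -70.0 kcal/mol in electronic energy between the separate, relaxed molecules of the two sides at ωB97M-V/def2-TZVP//B3LYP-D3(BJ)/def2-SVP in the gas phase.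

The remaining quantity concerns the two new bonds themselves. By bond order is meant the Wiberg bond order in the IAO basis, at B3LYP-D3(BJ)/def2-SVP. Where on the path does the saddle point stand? The transition state is early in all six members. How far has each new bond come there? Take the ethyl azide: N2-C8 has made 20% of its change in bond order at the transition state of the ethyl member, and N7-C1 has made 24% of its change in bond order. N7-C1 and N2-C8 are about equally far along at the transition state of the ethyl member, and at the transition state of the isopropyl member, N7-C1 and N2-C8 are about equally far along. The methoxymethyl and allyl azides come next: N7-C1 and N2-C8 are about equally far along at the transition state of the methoxymethyl member, and at the transition state of the allyl member, N7-C1 and N2-C8 are about equally far along. In the unsaturated set, N7-C1 and N2-C8 are about equally far along at the transition state of the vinyl member.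

How evenly do the two bonds change across all six azides? In rising order of the synchronicity at the transition state: the 4-cyanophenyl member, 0.74; the vinyl member, 0.90, and the ethyl member, 0.91, and the isopropyl member, 0.91, and the methoxymethyl member, 0.94, and the allyl member, 0.95, about the same.

For the azide with the cyano group on its ring, on average the two forming bonds stand at 22% of their change in bond order at the transition state of the 4-cyanophenyl member. Bond by bond, N2-C8 has made 16% of its change in bond order, and N7-C1 has made 27% of its change in bond order.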